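`FC(F)(F)[C:6]#[N+:1][S-:3].CCN(C)[C:4]#[N:8]`

Two bonds have to be made, C6-N8 and S3-C4, and the triple bonds C6-N1 and N8-C4 have to give way to ring bonds, in the reaction `FC(F)(F)[C:6]#[N+:1][S-:3].CCN(C)[C:4]#[N:8]>>CCN(C)[c:4]1[s:3][n:1][c:6](C(F)(F)F)[n:8]1`. The step drawn here, read from left to right, is a 1,3-dipolar cycloaddition of a nitrile sulfide to a nitrile. The first molecule is the nitrile sulfide: a chain runs from the trifluoromethyl group through C6 and N1 to S3, with a formal positive charge on N1 and a formal negative charge on S3. The second molecule is the nitrile: C4 carries, as its one substituent, an amino nitrogen bearing an ethyl group and a methyl group, and N8 is the terminal atom. The product is one neutral molecule with a five-membered ring holding one sulfur, two nitrogens and two carbons. In that ring S3 is bonded to N1 and C4, and N8 is bonded to C4 and C6. On the product side neither N1 nor S3 carries a formal charge. C6 is the ring carbon with the trifluoromethyl group, and C4 is the ring carbon with the amino nitrogen. Reaction energies are differences between the separate, relaxed molecules of the two sides; the two levels differ in how the energy is computed, not in the structures: the geometries are those of B3LYP-D3(BJ)/def2-SVP; the energies are electronic, in the gas phase. This step's reaction energy is -70.3 kcal/mol at B3LYP-D3(BJ)/def2-SVP and -66.6 kcal/mol at B3LYP-D3(BJ)/def2-TZVP; the shift is +3.7 kcal/mol. Among the 61 steps counted for this class, the shift has its median at +3.3 kcal/mol; +2.6 kcal/mol to +4.0 kcal/mol holds eight of ten; this step, one of those counted, lies inside that span. For a further step of this class, the reaction energy at B3LYP-D3(BJ)/def2-TZVP is estimated as the one at B3LYP-D3(BJ)/def2-SVP plus 3.3 kcal/mol, with a margin of 0.7 kcal/mol, that span's farthest reach from its median; what the margin covers is the shift's spread among the counted steps, not the error of either level. Worked on this step, -70.3 kcal/mol plus 3.3 kcal/mol makes -67.0 kcal/mol; the calculation at B3LYP-D3(BJ)/def2-TZVP has -66.6 kcal/mol; the two values lie 0.4 kcal/mol apart, inside the margin.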